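Which bonds have to be made and broken in `CC(=O)[C:7]#[N+:9][S-:5].[CH2:8]=[O:2]>>CC(=O)[C:7]1=[N:9][S:5][CH2:8][O:2]1`?

The step drawn here, read from left to right, is a 1,3-dipolar cycloaddition of a nitrile sulfide to a carbonyl group. Two bonds have to form, C7-O2 and S5-C8, and no pair of atoms comes apart. The triple bond C7-N9 becomes a double bond, and the double bond O2-C8 drops to a single bond. On the left stand two molecules. The nitrile sulfide `CC(=O)[C:7]#[N+:9][S-:5]` has C7 bonded to N9 and N9 bonded to S5, with a formal positive charge on N9 and a formal negative charge on S5, and C7 carries an acetyl group. The other molecule, `[CH2:8]=[O:2]`, is formaldehyde, whose carbon C8 bears two hydrogens. On the right stands one molecule, `CC(=O)[C:7]1=[N:9][S:5][CH2:8][O:2]1`, a neutral five-membered ring of C7, N9, S5, C8 and O2, in which the formal charges are gone.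

The comparison is of electronic energies in the gas phase; the two levels differ in how the energy is computed, not in the structures: the geometries are those of B3LYP-D3(BJ)/def2-SVP; a reaction energy is the difference between the separate, relaxed molecules of the two sides. The reaction energy of this step is -37.9 kcal/mol at B3LYP-D3(BJ)/def2-SVP, -47.2 kcal/mol at ωB97M-V/def2-TZVP, a shift of -9.3 kcal/mol. Within the class, over 63 counted steps, the same change of level shifts the reaction energy by -8.3 kcal/mol in the median, by -10.0 kcal/mol to -6.9 kcal/mol in eight of ten; this step is among those counted and lies inside that span. As to a further step of the class, take 8.3 kcal/mol off the value at B3LYP-D3(BJ)/def2-SVP, and the result estimates that step's reaction energy at ωB97M-V/def2-TZVP, with a margin of 1.7 kcal/mol (how far that span reaches from its median); the margin is on the shift between the two levels alone, not on how accurate either level is. Worked on this step, -37.9 kcal/mol less 8.3 kcal/mol makes -46.2 kcal/mol; the value computed at ωB97M-V/def2-TZVP is -47.2 kcal/mol, a gap of 1.0 kcal/mol, inside the margin.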